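`C[N-:2][N+:5]#[C:1]C(F)(F)F.FC(F)(F)[C:8]#[CH:9]>>C[n:2]1[n:5][c:1](C(F)(F)F)[c:8](C(F)(F)F)[cH:9]1`

`CC[C:1]#[N+:5][N-:2]C.FC(F)(F)[C:8]#[CH:9]>>CC[c:1]1[n:5][n:2](C)[cH:9][c:8]1C(F)(F)F`

One class holds both reactions shown: taken from left to right as drawn, either one is a 1,3-dipolar cycloaddition of a nitrile imine to an alkyne.

The trifluoromethyl member and the ethyl member take the same alkyne, `[CH:9]#[C:8]C(F)(F)F`, with a trifluoromethyl group on C8 and a hydrogen on C9. On the left-hand side of the trifluoromethyl member, the alkyne stands with the nitrile imine `C[N-:2][N+:5]#[C:1]C(F)(F)F`; on that of the ethyl member, it stands with the nitrile imine `CC[C:1]#[N+:5][N-:2]C`. Each nitrile imine is a chain of three atoms, C1, N5 and N2, with a triple bond C1-N5, a positive charge drawn on N5, and a negative charge and a methyl group on N2. The right-hand side of each member holds one molecule, `C[n:2]1[cH:9][c:8](C(F)(F)F)[c:1](C(F)(F)F)[n:5]1` for the trifluoromethyl member and `CC[c:1]1[n:5][n:2](C)[cH:9][c:8]1C(F)(F)F` for the ethyl member: a pyrazole, a ring of five atoms, N2, N5, C1, C8 and C9. The ring closes through two new bonds, C1-C8 and N2-C9. The triple bonds C1-N5 and C8-C9 are gone on the right-hand side, each pair of atoms staying joined inside the ring, as are the charges on N5 and N2. The one group that is changed stands on C1: a trifluoromethyl group in the trifluoromethyl member, an ethyl group in the ethyl member. On both sides it is bonded directly to C1, an atom whose bonds change, and on the right-hand side its ring carbon is next to C8, which bears the alkyne's trifluoromethyl group.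

Lower means further towards the negative; at 1.0 kcal/mol or less apart, two reaction energies are too close to call; what is compared throughout is the electronic reaction energy in the gas phase; for both members the reaction energy is taken between the separate, relaxed molecules of the two sides, right-hand side less left-hand side; at neither level is a structure relaxed again: reactants and products stand as optimised at B3LYP-D3(BJ)/def2-SVP.

The trifluoromethyl member has a reaction energy of -116.1 kcal/mol at B3LYP/def2-SVP, the ethyl member one of -114.8 kcal/mol; the trifluoromethyl member's reaction energy is the lower of the two, by 1.3 kcal/mol.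

Taken at B3LYP-D3(BJ)/def2-SVP, the reaction energy is -122.4 kcal/mol in the trifluoromethyl member's case and -121.4 kcal/mol in the ethyl member's: a difference of 1.0 kcal/mol, too close to call.

Subtracting the trifluoromethyl member's reaction energy from the ethyl member's gives the energy of a formal exchange: the ethyl member's reaction forwards, the trifluoromethyl member's backwards.

The shifts from B3LYP/def2-SVP to B3LYP-D3(BJ)/def2-SVP are -6.3 kcal/mol (the trifluoromethyl member) and -6.6 kcal/mol (the ethyl member); the difference was +1.3 kcal/mol and becomes +1.0 kcal/mol: a change of 0.3 kcal/mol.

For 190 counted pairs from 199 reactions of the class, a pair's difference changes by a median of 0.5 kcal/mol, against 7.4 kcal/mol for a reaction energy alone, both as sizes; in eight pairs out of ten the change is 1.1 kcal/mol or less; 147 pairs can be ranked at B3LYP/def2-SVP, and at B3LYP-D3(BJ)/def2-SVP the ranking is unchanged in 132, reversed in none and lost, as too close, in 15; this pair is one of the pairs counted for the class.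

On a further pair from this class, the difference at B3LYP/def2-SVP is kept as the estimate at B3LYP-D3(BJ)/def2-SVP, with 1.1 kcal/mol either way covering eight cases out of ten; the lower member stays the lower in 132 of 147 pairs that can be ranked; one reaction energy alone shifts by 7.4 kcal/mol in the median, at least double the 0.5 kcal/mol of a difference; the accuracy of either level is not what these counts test.

This pair's own difference changes by 0.3 kcal/mol between the two settings, within the rule's 1.1 kcal/mol; the trifluoromethyl member lies lower at B3LYP/def2-SVP, while at B3LYP-D3(BJ)/def2-SVP no lower member can be named.

How often such an estimate holds was counted on some computed cases of the class; for further cases it may hold less often.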